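In `C/[CH:2]=[C:4](\C)[CH:6]=[O:1]>>C[C@@H:2]1[O:1][CH:6]=[C:4]1C` the bonds to be settled are C2-O1, C4-C2, C4-C6 and C6-O1. A class here gathers steps in which the same bonds change; in this step a carbon-oxygen bond forms, a carbon-carbon single bond becomes a double bond, a carbon-carbon double bond becomes a single bond and a carbon-oxygen double bond becomes a single bond; its fellow members are steps that start from one molecule, from a public data set, recomputed here. For the class it counts which bonds change and which of them share an atom, nothing else in the molecule; no member has more than 8 non-hydrogen atoms.

The reactant, `C/[CH:2]=[C:4](\C)[CH:6]=[O:1]`, is an open-chain aldehyde with a carbon-carbon double bond next to its carbonyl group. C6 is the carbonyl carbon: it bears one hydrogen, is double-bonded to O1 and singly bonded to C4. C4 bears a methyl group and is double-bonded to C2, and C2 bears one hydrogen and the second methyl group. As drawn, the two methyl groups stand on the same side of that double bond. The carbonyl oxygen O1 attaches to C2, and C2-O1 is the new bond. C4-C2 drops to a single bond, C4-C6 rises to a double bond, and C6-O1 drops to a single bond. New in the product, `C[C:4]1=[CH:6][O:1][C@H:2]1C`, is a four-membered ring of O1, C2, C4 and C6: O1 is an ether oxygen between C2 and C6, C2 is a saturated stereocentre with its hydrogen and methyl group, and C4 and C6 share the ring's double bond, with the methyl group on C4 and the hydrogen on C6.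

B3LYP-D3(BJ)/def2-SVP, gas phase, for energies, geometries and harmonic frequencies alike; in this class one molecule passes through the saddle point, and both barriers count from the minimum at the reactant end of the path. No vibration is ever at rest; what all of them keep at absolute zero is the zero-point energy, and its change enters the barrier. This step's barrier is 50.9 kcal/mol in electronic energy and 49.9 kcal/mol with zero-point energy: a correction of -1.0 kcal/mol. -0.9 kcal/mol is the median correction over 108 of the class's steps, and -1.6 kcal/mol to -0.3 kcal/mol holds four in five of them; the step told here lies inside that range. Taking 0.9 kcal/mol off the electronic barrier of each of these steps gave the one with zero-point energy to within 0.7 kcal/mol in at least four cases in five: the margin to keep. The rule's answer for this step is 50.0 kcal/mol, the calculated barrier 49.9 kcal/mol; they part by 0.1 kcal/mol: inside the margin.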